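The step as drawn: `C[C:6]#[N+:5][CH-:1][C:3](Cc1ccccc1)=[CH2:4]>>C[C:6]1=[N:5][CH:1]=[C:3](Cc2ccccc2)[CH2:4]1`. Start with what sits where on the left-hand side. C6 holds a methyl group and is triple-bonded to N5, which carries a formal plus charge. C1 carries one hydrogen and a formal minus charge, and it links N5 to C3. C3 holds a benzyl group and a double bond to C4, a methylene end with no substituent. The five atoms C6, N5, C1, C3 and C4 make an open chain, so its two ends, C6 and C4, are the atoms that must meet. The right-hand side is a five-membered ring with one nitrogen in it.

The step drawn here, read from left to right, is a 1,5-electrocyclisation of a C-vinyl nitrile ylide.

One bond forms, C6-C4, and none is drawn breaking. The others shift: C3-C4 drops to a single bond, C1-C3 rises to a double bond, and C6-N5, triple on the left, is drawn double on the right. That leaves several open questions. How close have C6 and C4 come at the saddle point? How much have the neighbouring bonds changed by then? Does either end of the new bond pick up charge on the way? How high is the climb, and where does the step end?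

For the bonds, by bond order is meant the Wiberg bond order in the IAO basis, by charge the IAO charge, at B3LYP-D3(BJ)/def2-SVP. The optimised saddle point has C6-C4 measuring 2.40 Å at the transition state, against C6-C4 measuring 1.52 Å at the product end of the path. Its bond order tells the same thing in another unit: the structure has C6-C4 with a bond order of 0.32 at the transition state. C6-C4 stands at 26% of its change in bond order. Around the ring being built, the transition state shows C3-C4 with a bond order of 1.54, C1-C3 with a bond order of 1.32 and C6-N5 with a bond order of 1.92. The drawing gives C1-N5 as a single bond on both sides, and the calculation has C1-N5 with a bond order of 1.39. The transition state is early, and the path has a single stage.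

Now the two ends of the new bond. For the methyl-bearing end, the calculation has a charge of -0.02 e on C6 at the reactant end of the path against a charge of 0.05 e on C6 at the transition state. For the methylene end, it has a charge of -0.34 e on C4 at the reactant end of the path against a charge of -0.35 e on C4 at the transition state.

That leaves the energies. Energies are given in electronic energy at PBE0-D3(BJ)/def2-TZVP//B3LYP-D3(BJ)/def2-SVP in the gas phase, unless something else is named, and a barrier is counted from the reactant at its lowest located minimum. The climb to the saddle point comes out as a barrier of 12.0 kcal/mol in electronic energy above the reactant at its lowest located minimum at PBE0-D3(BJ)/def2-TZVP//B3LYP-D3(BJ)/def2-SVP in the gas phase. Does a continuum of acetonitrile around the molecule move that figure? In the calculation, going from the gas phase to the SMD (solvation model based on density) continuum model of acetonitrile at B3LYP-D3(BJ)/def2-SVP, in electronic energy, moves the barrier, counted from the reactant at its lowest located minimum, by 0.0 kcal/mol, which counts as about the same. The step ends with a -47.7 kcal/mol reaction energy in electronic energy between the separate, relaxed molecules of the two sides at PBE0-D3(BJ)/def2-TZVP//B3LYP-D3(BJ)/def2-SVP in the gas phase.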